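Let us put the step on the board and start with the groups on the reacting atoms: `C/[CH:5]=[N+:2](/C)[O-:8].C[C:3]#[C:1]c1ccco1>>C[C@H:5]1[N:2](C)[O:8][C:3](C)=[C:1]1c1ccco1`. C5 carries a methyl group and a hydrogen. N2 carries another methyl group and O8. On the alkyne, C3 carries a methyl group and C1 carries the furan ring. Two bonds form, C5-C1 and O8-C3, and C5-N2 drops to a single bond. The product has a ring of five atoms: C5, N2, O8, C3 and C1.

As drawn, from left to right, this step is a 1,3-dipolar cycloaddition of a nitrone to an alkyne.

What should such a climb cost? The forecaster reasoned that the furan ring should steady a partial charge at C1 through conjugation, and that this should ease the climb against a plain alkyl alkyne. It reasoned that the methyl groups on C5 and C3 should add a mild cost. The forecaster argued that an alkyne should be a slower partner than the matching alkene. From these terms it guessed one figure for the barrier. The forecaster reasoned that turning a triple bond into a double bond with two new sigma bonds should be strongly exothermic. It thought the surviving nitrogen-oxygen bond and a slightly tense ring would limit that gain.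

Before we write any energy, we fix our terms: energies are given in electronic energy at ωB97M-V/def2-TZVP//B3LYP-D3(BJ)/def2-SVP in the gas phase and a barrier is counted from the separated molecules, unless something else is named. The calculation finds an 11.9 kcal/mol barrier at ωB97M-V/def2-TZVP//B3LYP-D3(BJ)/def2-SVP in the gas phase, in electronic energy, above the separated molecules. On the barrier itself, the blind forecast of 15.0 kcal/mol for the barrier in electronic energy above the separated molecules at ωB97M-V/def2-TZVP//B3LYP-D3(BJ)/def2-SVP in the gas phase lies 3.1 kcal/mol over the calculated value.

Now we take the kinds of energy one at a time. First, going from electronic energy to electronic energy with zero-point energy at B3LYP-D3(BJ)/def2-SVP in the gas phase raises the barrier, counted from the separated molecules, by 1.4 kcal/mol. Next, going from electronic energy to enthalpy at B3LYP-D3(BJ)/def2-SVP in the gas phase moves the barrier, counted from the separated molecules, by 0.7 kcal/mol: the two values count as about the same. Then comes a 26.7 kcal/mol barrier at ωB97M-V/def2-TZVP//B3LYP-D3(BJ)/def2-SVP in the gas phase, in free energy (harmonic, 1 atm), above the separated molecules. Beside it we write a 27.1 kcal/mol barrier at ωB97M-V/def2-TZVP//B3LYP-D3(BJ)/def2-SVP in the gas phase, in free energy (low modes after Grimme, 1 atm), above the separated molecules.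

The standard state of a free energy for dissolved molecules is the reference concentration at which each species is counted, a fixed molarity where a gas would take a fixed pressure. With that reference we write a 24.8 kcal/mol barrier at ωB97M-V/def2-TZVP//B3LYP-D3(BJ)/def2-SVP in the gas phase, in free energy (harmonic, 1 M), above the separated molecules. Its partner on the board is a 25.2 kcal/mol barrier at ωB97M-V/def2-TZVP//B3LYP-D3(BJ)/def2-SVP in the gas phase, in free energy (low modes after Grimme, 1 M), above the separated molecules.

So far every count starts at the separated molecules. A second zero is the complex of the two partners. From that complex we read a 19.2 kcal/mol barrier at ωB97M-V/def2-TZVP//B3LYP-D3(BJ)/def2-SVP in the gas phase, in electronic energy, above the complex of the two partners. On the same zero we also have a 22.3 kcal/mol barrier at ωB97M-V/def2-TZVP//B3LYP-D3(BJ)/def2-SVP in the gas phase, in free energy (harmonic, 1 atm), above the complex of the two partners. Counted from the complex of the two partners the barrier in electronic energy at B3LYP-D3(BJ)/def2-SVP in the gas phase is 10.4 kcal/mol higher than counted from the separated molecules. One caution: in a basis of this size each partner borrows the other's basis functions once the two are close, which lowers the complex and the transition state by a few kcal/mol against the separated molecules (basis-set superposition).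

Where does the step lead? The path closes with a reaction energy of -43.7 kcal/mol at ωB97M-V/def2-TZVP//B3LYP-D3(BJ)/def2-SVP in the gas phase, in electronic energy, between the minima at the two ends of the path. We also write a reaction energy of -39.5 kcal/mol at B3LYP-D3(BJ)/def2-SVP in the gas phase, in electronic energy, between the minima at the two ends of the path. The two sides have a reaction energy of -51.7 kcal/mol at ωB97M-V/def2-TZVP//B3LYP-D3(BJ)/def2-SVP in the gas phase, in electronic energy, between the separate, relaxed molecules of the two sides. The blind forecast of -40.0 kcal/mol for the reaction energy in electronic energy between the separate, relaxed molecules of the two sides at ωB97M-V/def2-TZVP//B3LYP-D3(BJ)/def2-SVP in the gas phase lies 11.7 kcal/mol over the calculated value.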